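All right, let's put the step on the board: `O=[N+]([O-])c1cccc(/[N:5]=[CH:3]/[O:2][c:4]2ccccc2)c1>>O=[N+]([O-])c1cccc([N:5]([CH:3]=[O:2])[c:4]2ccccc2)c1`. C4-N5 has to form and C4-O2 has to break. C4 is the ring carbon of the phenyl group, so that ring leaves O2 and ends up on N5. The bookkeeping around it is just as plain to read. O2-C3 rises to a double bond, and C3-N5 drops to a single bond. C3 keeps its one hydrogen on both sides of the arrow. N5 starts with two neighbours, C3 and a carbon of the nitrophenyl ring, and ends with three. The nitro group stands on that other ring, meta to N5, and none of its bonds changes as drawn.

The step drawn here, read from left to right, is a Chapman rearrangement.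

The saddle point and the minima on both sides were optimised at B3LYP-D3(BJ)/def2-SVP, and we keep those structures for everything that comes now. We have three questions on the board. How high does the saddle point stand above the reactant? What is the energy difference between the two sides of the arrow? And how far do these numbers differ from level to level?

What follows is electronic energy at B3LYP-D3(BJ)/def2-SVP in the gas phase wherever nothing else is named, with each barrier counted from the reactant at its lowest located minimum. For the climb from the left-hand structure, the calculation finds a barrier in electronic energy above the reactant at its lowest located minimum at B3LYP-D3(BJ)/def2-SVP in the gas phase that comes to 45.1 kcal/mol. The balance between the two ends of the arrow comes out as a reaction energy of -17.8 kcal/mol in electronic energy between the separate, relaxed molecules of the two sides at B3LYP-D3(BJ)/def2-SVP in the gas phase.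

Now the third question. We hold the structures as they are and change only the level at which the energies are evaluated, taking PBE0-D3(BJ)/def2-SVP next. What does the climb come to there? The recount yields a barrier in electronic energy above the reactant at its lowest located minimum at PBE0-D3(BJ)/def2-SVP//B3LYP-D3(BJ)/def2-SVP in the gas phase that comes to 45.3 kcal/mol. Set against B3LYP-D3(BJ)/def2-SVP, PBE0-D3(BJ)/def2-SVP//B3LYP-D3(BJ)/def2-SVP moves the barrier, counted from the reactant at its lowest located minimum, by 0.2 kcal/mol, which counts as about the same, both in electronic energy in the gas phase. For the two ends of the arrow, we write down a reaction energy of -18.7 kcal/mol in electronic energy between the separate, relaxed molecules of the two sides at PBE0-D3(BJ)/def2-SVP//B3LYP-D3(BJ)/def2-SVP in the gas phase.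

Then we turn to ωB97X-D/def2-SVP, again with the structures we already have, and ask the same two things. Its recount of the climb yields a barrier in electronic energy above the reactant at its lowest located minimum at ωB97X-D/def2-SVP//B3LYP-D3(BJ)/def2-SVP in the gas phase that comes to 47.7 kcal/mol. Set against B3LYP-D3(BJ)/def2-SVP, ωB97X-D/def2-SVP//B3LYP-D3(BJ)/def2-SVP raises the barrier, counted from the reactant at its lowest located minimum, by 2.6 kcal/mol, both in electronic energy in the gas phase. Across the arrow, the last entry on the board is a reaction energy of -19.0 kcal/mol in electronic energy between the separate, relaxed molecules of the two sides at ωB97X-D/def2-SVP//B3LYP-D3(BJ)/def2-SVP in the gas phase.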